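Which bonds change in the step `[H]/N=[C:7]([O:2][CH:1]=O)/[CH:5]=N/[H]>>N=[C:7]=[O:2].[H]/N=[CH:5]/[CH:1]=O`, and how high is its barrier?

The bonds change in a ring of four reacting atoms at the saddle point: C1, O2, C7 and C5. The steps of one class all share one pattern of changing bonds between the same elements; in this step a carbon-carbon bond forms, a carbon-carbon bond breaks, a carbon-oxygen bond breaks and a carbon-oxygen single bond becomes a double bond; the members are steps that start from one molecule, taken from two public data sets and computed anew. The class takes in which changing bonds share an atom and leaves out all else in a structure; in size the members go up to 10 non-hydrogen atoms.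

The reactant, `[H]/N=[C:7](/[CH:5]=N/[H])[O:2][CH:1]=O`, is one open-chain molecule. C7 is bonded to O2, to C5 and, by a double bond, to an imine nitrogen that bears one hydrogen. O2 links C7 to C1, the carbon of a formyl group, and C1 bears one hydrogen and a doubly bonded oxygen. C5 bears one hydrogen and is doubly bonded to another imine nitrogen with its own hydrogen. In the step, the C1-C5 bond forms, the C7-C5 bond breaks, the C1-O2 bond breaks and C7-O2 rises to a double bond. The new C1-C5 bond joins the aldehyde carbon to the imine carbon in `[H]/N=C/C=O`. C7 now bears O2 and its nitrogen, doubly bonded to both, in isocyanic acid, `N=C=O`.

In this class one molecule passes through the saddle point; its barriers here are measured from the minimum at the reactant end of the path, at B3LYP-D3(BJ)/def2-SVP, gas phase, on that level's own geometries and harmonic frequencies. The energy that vibrations keep at absolute zero, the zero-point energy, differs between starting point and saddle point: that difference is added to the electronic barrier. -3.5 kcal/mol: that is the correction of this step, whose barrier is 75.5 kcal/mol in electronic energy and 72.0 kcal/mol with zero-point energy. Counted over 101 of the class's steps, the correction has a median of -3.2 kcal/mol; the middle four fifths reach from -4.4 kcal/mol to -2.2 kcal/mol; the step told here lies inside that range. On a further step of the class take 3.2 kcal/mol off the electronic barrier and keep a margin of 1.2 kcal/mol: that held in at least four of five counted steps. Here: 75.5 kcal/mol less 3.2 kcal/mol leaves 72.3 kcal/mol, against 72.0 kcal/mol computed: 0.3 kcal/mol apart, inside the margin.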